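`C[C:3](F)=[C:5]=O.C[C:7]1=[CH:6]C1`

Bonds to make and break, to keep straight for later: C3-C7, C5-C6, C3-C5 and C6-C7, all in this one reaction: `C[C:3](F)=[C:5]=O.C[C:7]1=[CH:6]C1>>C[C@:3]1(F)[C:5](=O)[C@H:6]2C[C@@:7]12C`. As drawn, from left to right, this step is a [2+2] cycloaddition of a ketene with an alkene to a cyclobutanone.

Two bonds form, C3-C7 and C5-C6. C3-C5 and C6-C7 each drop to a single bond, so strictly nothing breaks here.

Now the partners. The ketene is `C[C:3](F)=[C:5]=O`: C3 is double-bonded to C5, and C5 is double-bonded to oxygen. C3 is the substituted end, carrying a methyl group and a fluorine. C5 carries no hydrogen and no carbon substituent, just its two double bonds. The alkene is `C[C:7]1=[CH:6]C1`, a cyclopropene with three ring carbons: C6, C7 and an unlabelled methylene carbon joined to both. The ring double bond is C6-C7. C7 carries a methyl group, C6 a hydrogen.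

Note the pairing of ends. C3, with its methyl group and fluorine, bonds to C7, the methyl-bearing alkene carbon. C5, the carbonyl carbon, bonds to C6, the carbon with the hydrogen. So each new bond has a clear partner at each end, and both carbons of C3-C7 bear a methyl group.

What is new in `C[C@:3]1(F)[C:5](=O)[C@H:6]2C[C@:7]21C` is a four-membered ring of C3, C5, C6 and C7, fused to the three-membered ring through the shared C6-C7 bond. C5 is now a ketone carbon, and C3 and C7 each bear four non-hydrogen substituents. C3, C6 and C7 are all drawn with a defined configuration.

Barriers from the separated molecules, in electronic energy, in the gas phase, on geometries optimised at B3LYP-D3(BJ)/def2-SVP. At M06-2X/def2-TZVP this step's barrier is 10.0 kcal/mol, at ωB97M-V/def2-TZVP 10.3 kcal/mol: a move by +0.3 kcal/mol. Its class, 86 steps computed alike, has a median of +0.1 kcal/mol for that change, with eight of ten from -0.5 kcal/mol to +0.5 kcal/mol: this step lies inside that span. A small median move, +0.1 kcal/mol: on a next step of this class computed alike allow for 0.6 kcal/mol around the barrier at M06-2X/def2-TZVP with the median added: so near the sum came to the barrier at ωB97M-V/def2-TZVP in eight of ten or more of these steps. Tried on this step: 10.1 kcal/mol expected, 10.3 kcal/mol found at ωB97M-V/def2-TZVP: off by 0.2 kcal/mol, inside the allowance.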